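Six atoms make up the ring in which the bonds change, and the reaction as drawn is `CCC[N+:4](=[CH2:6])[B-:3](F)(F)[CH2:5]/[CH:8]=[CH:9]/C>>CCC[N:4]([CH2:6][C@H:9](C)[CH:8]=[CH2:5])[B:3](F)F`. Going round from boron, the ring runs B3, C5, C8, C9, C6, N4 and back to B3. In the reactant, N4 carries the formal plus charge and a double bond to C6, while B3 carries the formal minus charge and two fluorines. The methyl group stands on C9.

As drawn, from left to right, this step is a transfer of the allyl group from boron to the imine carbon within the adduct of an allylborane with an imine, over a ring of six, giving an aminoborane.

Which bonds must change? C9-C6 forms and C5-B3 breaks. C8-C5 rises to a double bond, C9-C8 drops to a single bond, and N4-C6 drops to a single bond. The product has no formal charges, and C9 now holds the methyl group, C6 and C8. At the saddle point, the six atoms of the ring lie roughly as in the chair form of cyclohexane.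

How high is the climb to that saddle point, and what number does it get under each way of counting?

Here the level is ωB97M-V/def2-TZVP//B3LYP-D3(BJ)/def2-SVP in the gas phase, energies are told in electronic energy and a barrier is measured from the reactant at its lowest located minimum, save where something else is named. The step has a barrier of 8.6 kcal/mol at ωB97M-V/def2-TZVP//B3LYP-D3(BJ)/def2-SVP in the gas phase, in electronic energy, above the reactant at its lowest located minimum.

From where else can the count begin? One molecule reacts here, and the reactant end of the path is a minimum of its own. That starting point gives a barrier of 8.6 kcal/mol at ωB97M-V/def2-TZVP//B3LYP-D3(BJ)/def2-SVP in the gas phase, in electronic energy, above the minimum at the reactant end of the path.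

What do other levels make of the same geometries? On the geometries optimised at B3LYP-D3(BJ)/def2-SVP, the saddle point's and those of the minima on both sides, the barrier in electronic energy above the reactant at its lowest located minimum in the gas phase comes to 5.9 kcal/mol at B3LYP-D3(BJ)/def2-SVP, 3.8 kcal/mol at PBE0-D3(BJ)/def2-SVP, 4.7 kcal/mol at PBE0-D3(BJ)/def2-TZVP, 8.3 kcal/mol at ωB97X-D/def2-TZVP and 8.6 kcal/mol at ωB97M-V/def2-TZVP.

Set against the level of the geometries themselves, how far does each barrier move? Taking the levels in turn, from B3LYP-D3(BJ)/def2-SVP to PBE0-D3(BJ)/def2-SVP//B3LYP-D3(BJ)/def2-SVP the barrier, counted from the reactant at its lowest located minimum, falls by 2.1 kcal/mol; both barriers are in electronic energy in the gas phase. Next, from B3LYP-D3(BJ)/def2-SVP to PBE0-D3(BJ)/def2-TZVP//B3LYP-D3(BJ)/def2-SVP the barrier, counted from the reactant at its lowest located minimum, falls by 1.2 kcal/mol; both barriers are in electronic energy in the gas phase. Then, from B3LYP-D3(BJ)/def2-SVP to ωB97X-D/def2-TZVP//B3LYP-D3(BJ)/def2-SVP the barrier, counted from the reactant at its lowest located minimum, rises by 2.4 kcal/mol; both barriers are in electronic energy in the gas phase.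

Where does the step lead once the saddle point is passed?

The step has a reaction energy of -21.0 kcal/mol at B3LYP-D3(BJ)/def2-SVP in the gas phase, in electronic energy, between the minima at the two ends of the path.

The step shows a reaction energy of -23.0 kcal/mol at ωB97M-V/def2-TZVP//B3LYP-D3(BJ)/def2-SVP in the gas phase, in electronic energy, between the minima at the two ends of the path.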